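What sits on the reacting atoms of `COC[N:9]=[N+:4]=[N-:8].C/[CH:3]=[CH:2]/CO>>COC[N:9]1[N:4]=[N:8][C@@H:2](CO)[C@@H:3]1C`? N9 bears a methoxymethyl group, N4 carries the formal positive charge, and N8 carries the formal negative charge and no substituent. On the alkene, C3 bears a methyl group and C2 a hydroxymethyl group. Two bonds must form, N9-C3 and N8-C2, so a five-membered ring closes. C3-C2 and N9-N4 each drop to a single bond. The step drawn here, read from left to right, is a 1,3-dipolar cycloaddition of an azide to an alkene.

How hard should this be, judged from the structures alone? The forecaster reasoned that neither partner was activated. The forecaster thought the methyl and hydroxymethyl groups were weak donors. It expected poorly matched frontier orbitals. The azide was expected to lack any group that would lower its acceptor orbital. And how far down should the step go? The forecaster reasoned that two strong bonds from nitrogen to carbon would make the step exothermic. It also expected weak nitrogen-nitrogen bonding in the ring to take back part of the gain.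

A number means nothing until its terms are fixed. Terms first: energies are given in electronic energy at ωB97M-V/def2-TZVP//B3LYP-D3(BJ)/def2-SVP in the gas phase and a barrier is counted from the separated molecules, unless something else is named. How high, then, is the saddle point? The calculation places it at a 19.1 kcal/mol barrier at ωB97M-V/def2-TZVP//B3LYP-D3(BJ)/def2-SVP in the gas phase, in electronic energy, above the separated molecules. As to the climb itself, the blind forecast of 24.0 kcal/mol for the barrier in electronic energy above the separated molecules at ωB97M-V/def2-TZVP//B3LYP-D3(BJ)/def2-SVP in the gas phase came out 4.9 kcal/mol too high.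

Is the electronic figure the whole cost of reaching the saddle point? Next in line stands a 20.3 kcal/mol barrier at ωB97M-V/def2-TZVP//B3LYP-D3(BJ)/def2-SVP in the gas phase, in electronic energy with zero-point energy, above the separated molecules. Then comes a 19.6 kcal/mol barrier at ωB97M-V/def2-TZVP//B3LYP-D3(BJ)/def2-SVP in the gas phase, in enthalpy, above the separated molecules. The free energy of activation is the difference in Gibbs free energy between the saddle point and the starting molecules, the quantity that enters a rate constant. For this step the computed value is a 33.1 kcal/mol barrier at ωB97M-V/def2-TZVP//B3LYP-D3(BJ)/def2-SVP in the gas phase, in free energy (harmonic, 1 atm), above the separated molecules. Does the handling of the low modes matter? The alternative treatment brings a 33.8 kcal/mol barrier at ωB97M-V/def2-TZVP//B3LYP-D3(BJ)/def2-SVP in the gas phase, in free energy (low modes after Grimme, 1 atm), above the separated molecules. And the standard state? On that choice stands a 31.3 kcal/mol barrier at ωB97M-V/def2-TZVP//B3LYP-D3(BJ)/def2-SVP in the gas phase, in free energy (harmonic, 1 M), above the separated molecules. Its low-mode partner is a 31.9 kcal/mol barrier at ωB97M-V/def2-TZVP//B3LYP-D3(BJ)/def2-SVP in the gas phase, in free energy (low modes after Grimme, 1 M), above the separated molecules.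

A sceptic must also ask what the method contributes. With the saddle point and the minima on both sides kept as optimised at B3LYP-D3(BJ)/def2-SVP, the barrier in electronic energy above the separated molecules in the gas phase comes to 12.0 kcal/mol at B3LYP-D3(BJ)/def2-SVP, 18.1 kcal/mol at M06-2X/6-311+G(d,p), 21.8 kcal/mol at M06-2X/def2-TZVP and 19.1 kcal/mol at ωB97M-V/def2-TZVP. How far do these levels stand from the one that made the geometries? With B3LYP-D3(BJ)/def2-SVP as the reference, M06-2X/6-311+G(d,p)//B3LYP-D3(BJ)/def2-SVP gives a barrier, counted from the separated molecules, that is 6.1 kcal/mol higher, in electronic energy in the gas phase. With B3LYP-D3(BJ)/def2-SVP as the reference, M06-2X/def2-TZVP//B3LYP-D3(BJ)/def2-SVP gives a barrier, counted from the separated molecules, that is 9.8 kcal/mol higher, in electronic energy in the gas phase.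

Where does the step lead? The step ends at a -36.7 kcal/mol reaction energy at ωB97M-V/def2-TZVP//B3LYP-D3(BJ)/def2-SVP in the gas phase, in electronic energy, between the separate, relaxed molecules of the two sides. The blind forecast of -20.0 kcal/mol for the reaction energy in electronic energy between the separate, relaxed molecules of the two sides at ωB97M-V/def2-TZVP//B3LYP-D3(BJ)/def2-SVP in the gas phase came out 16.7 kcal/mol too high. The path has a -27.7 kcal/mol reaction energy at ωB97M-V/def2-TZVP//B3LYP-D3(BJ)/def2-SVP in the gas phase, in electronic energy, between the minima at the two ends of the path. The same path also carries a -23.4 kcal/mol reaction energy at B3LYP-D3(BJ)/def2-SVP in the gas phase, in electronic energy, between the minima at the two ends of the path.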